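Bonds to track in `c1ccc([N-:8][N+:4]#[CH:2])cc1.CN(C)C(=O)[C:1]#[CH:5]>>CN(C)C(=O)[c:1]1[n:8](-c2ccccc2)[n:4][cH:2][cH:5]1`: C2-C5 and N8-C1 are the new ones. As drawn, from left to right, this step is a 1,3-dipolar cycloaddition of a nitrile imine to an alkyne.

Left side, two molecules. One is an open chain of three atoms, C2, N4 and N8, with a benzene ring hanging on its end. C2 carries one hydrogen and is drawn with a triple bond to N4. N4 has a formal plus charge. N8 has a formal minus charge, a single bond to N4 and a phenyl group. The other molecule is a terminal alkyne. C5 is its end carbon and carries one hydrogen. C1 has no hydrogen and carries the carbonyl carbon of a dimethylamide group, with two methyl groups on the amide nitrogen. C5-C1 is drawn as a triple bond.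

Right side, one neutral molecule with no formal charges: a pyrazole, whose five-membered ring runs N8, N4, C2, C5, C1 and closes on N8. C2-C5 is the new bond between the hydrogen-bearing carbon of the chain and the hydrogen-bearing end of the alkyne. N8-C1 is the new bond between the phenyl-bearing nitrogen and the alkyne carbon with the amide on it. The phenyl group on N8 and the dimethylamide group on C1 stand on neighbouring ring atoms. N4 has no substituent, and C2 and C5 are the two ring atoms with a hydrogen. No pair of atoms bonded on the left comes apart on the right. C2-N4 and C5-C1, triple bonds on the left, are ring bonds in the pyrazole.

Electronic energies in the gas phase are used throughout; only the level of the energy changes: the geometries are those of B3LYP-D3(BJ)/def2-SVP; each reaction energy is taken between the separate, relaxed molecules of the two sides. For this step the calculation gives a reaction energy of -99.3 kcal/mol at B3LYP/def2-SVP and of -109.6 kcal/mol at B3LYP-D3(BJ)/def2-SVP; the shift is -10.3 kcal/mol. Within the class, over 384 counted steps, the median shift is -7.7 kcal/mol and eight of ten fall between -9.7 kcal/mol and -5.3 kcal/mol; among those counted, this step lies under that span. As to a further step of the class, take 7.7 kcal/mol off the value at B3LYP/def2-SVP, and the result estimates its reaction energy at B3LYP-D3(BJ)/def2-SVP; the margin is 2.4 kcal/mol, that span's farthest reach from its median; it is the shift's spread that the margin measures: how near either level comes to the true value is another matter. Applied to this step, the rule turns -99.3 kcal/mol into -107.0 kcal/mol (less 7.7 kcal/mol); the value computed at B3LYP-D3(BJ)/def2-SVP is -109.6 kcal/mol; 2.6 kcal/mol apart, outside the margin.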